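Bonds to make and break in `C[C@:3]1([C:8](=O)C(F)(F)F)[CH:6]=[CH:9][CH:2]=[CH:4]1>>C[C:3]1=[CH:4][CH:2]=[CH:9][C@@H:6]1[C:8](=O)C(F)(F)F`: C8-C6 forms and C8-C3 breaks. As drawn, from left to right, this step is a [1,5]-sigmatropic shift of an acyl group around a cyclopentadiene ring.

Now the atoms, written out for later me. In the reactant `C[C@:3]1([C:8](=O)C(F)(F)F)[CH:6]=[CH:9][CH:2]=[CH:4]1` the five-membered ring runs C3, C6, C9, C2, C4 and back to C3. C3 is the saturated ring carbon, and all four of its neighbours are carbons: C6 and C4 in the ring, a methyl group, and the carbonyl carbon C8. C8 is a ketone carbon, and besides its oxygen it carries a trifluoromethyl group. The ring's two double bonds are C6-C9 and C2-C4, with C9-C2 as the single bond between them. C6, C9, C2 and C4 each carry one hydrogen.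

What moves is the whole acyl group, from C3 to its ring neighbour C6. The group arrives intact, with C8 still holding its oxygen and its trifluoromethyl group. The methyl group stays on C3, and the hydrogen on C6 stays on C6. So the reacting carbons swap roles. In the product `C[C:3]1=[CH:4][CH:2]=[CH:9][C@@H:6]1[C:8](=O)C(F)(F)F` C6 is the saturated ring carbon, bearing a hydrogen and the acyl group, while C3 is a doubly bonded ring carbon whose one substituent is the methyl group.

The ring's double bonds have to shift as well. C3-C4 rises to a double bond. C9-C2 rises to a double bond. C6-C9 drops to a single bond. C2-C4 drops to a single bond. The ring is still five-membered and still has two double bonds, now with C2-C4 as the single bond between them.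

Substituents at the reacting atoms, as drawn: on the reactant side, C3 bears the methyl group and the acyl group, and C6 next door bears a hydrogen. On the product side, C6 bears the hydrogen and the acyl group, and C3 next door bears the methyl group. The trifluoromethyl group sits directly on C8, the carbon that changes partners.

How far a bond has come means the share that it has made of its change in Wiberg bond order between the path's two ends; energies are electronic, at B3LYP-D3(BJ)/def2-SVP, in the gas phase, counted from the minimum at the reactant end of the path. 21.4 kcal/mol up to the saddle point, -3.2 kcal/mol from end to end of the path. The saddle point has C8-C6 at 1.79 Å (bond order 0.52) and C8-C3 at 1.80 Å (bond order 0.51). There the two forming and breaking bonds have come 49% of their way on the mean; in its class, 97 steps computed alike, the median is 50% and eight of ten lie between 48% and 52%: this step lies at the lower edge of that span, within a point of its end. Of these steps the half with a reaction energy of -1.7 kcal/mol or under has its saddle points at a median of 49%, the other half at 50%: within a point of each other: in this class the two halves do not part; this step is of the half with the lower reaction energies. Three classes, computed alike and ordered by their median reaction energies, each with that median and, behind it, the median of how far the bonds have come at its saddle points: a 1,3-dipolar cycloaddition of a nitrile ylide to an alkene, 168 steps: -61.8 kcal/mol, 23%; a retro-Diels-Alder loss of dinitrogen from a 3,6-dihydropyridazine to a diene, 327 steps: -31.5 kcal/mol, 39%; this step's class, 97 steps: -1.7 kcal/mol, 50%. On a next step of this step's class allow for 2 points to either side of the class's median: eight of ten or more of its steps lie within that. At the more reliable ωB97M-V/def2-TZVP the median reaction energy for the 1,3-dipolar cycloaddition of a nitrile ylide to an alkene would be about -70 kcal/mol in place of -61.8 kcal/mol.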